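`CC[S:8][O:4][CH2:6][C:1]#[C:7]c1ccc(OC)cc1`

A: The ring to look at has five atoms, S8, O4, C6, C1 and C7, and it stands at the saddle point of this step: `CC[S:8][O:4][CH2:6][C:1]#[C:7]c1ccc(OC)cc1>>CC[S@:8](=[O:4])[C:7](c1ccc(OC)cc1)=[C:1]=[CH2:6]`.

B: Read the two sides for me. What is attached where?

A: On the left, S8 carries the ethyl group and O4, O4 is joined to the methylene carbon C6, and C6 leads through C1 to C7, which bears the methoxy-substituted benzene ring. On the right, S8 still carries the ethyl group and O4, and it is now joined to C7 as well. C6 is the end of a chain of three carbons.

B: Which bonds change in the drawing?

A: C7-S8 forms and C6-O4 breaks. C1-C6 rises to a double bond, and O4-S8 gains double-bond character. C7-C1 is triple on the left and double on the right.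

B: What class of step is that?

A: The step drawn here, read from left to right, is a [2,3]-sigmatropic rearrangement of a propargylic sulfenate to an allenyl sulfoxide.

B: Where do the structures come from?

A: The saddle point and the minima on both sides were optimised at B3LYP-D3(BJ)/def2-SVP. Every other level is a single point on those structures.

B: Then there are two questions. How high is the barrier at the geometry's own level, and what do the other levels give for the same step?

A: Unless something else is named, barriers are counted from the reactant at its lowest located minimum and given in electronic energy, in the gas phase, at B3LYP-D3(BJ)/def2-SVP. For the optimised structures, the calculation gives a barrier of 22.2 kcal/mol at B3LYP-D3(BJ)/def2-SVP in the gas phase, in electronic energy, above the reactant at its lowest located minimum.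

B: What does B3LYP-D3(BJ)/6-31G(d) give on those structures?

A: The single point there comes to a barrier of 20.6 kcal/mol at B3LYP-D3(BJ)/6-31G(d)//B3LYP-D3(BJ)/def2-SVP in the gas phase, in electronic energy, above the reactant at its lowest located minimum.

B: And ωB97X-D/6-311+G(d,p)?

A: That single point comes to a barrier of 26.6 kcal/mol at ωB97X-D/6-311+G(d,p)//B3LYP-D3(BJ)/def2-SVP in the gas phase, in electronic energy, above the reactant at its lowest located minimum.

B: Now the two ends of the step. What separates the reactant and the product, level by level?

A: The geometry's own level has a 6.9 kcal/mol reaction energy at B3LYP-D3(BJ)/def2-SVP in the gas phase, in electronic energy, between the reactant and the product, each at its lowest located minimum. Next comes a 4.4 kcal/mol reaction energy at B3LYP-D3(BJ)/6-31G(d)//B3LYP-D3(BJ)/def2-SVP in the gas phase, in electronic energy, between the reactant and the product, each at its lowest located minimum. The third entry is a 5.7 kcal/mol reaction energy at ωB97X-D/6-311+G(d,p)//B3LYP-D3(BJ)/def2-SVP in the gas phase, in electronic energy, between the reactant and the product, each at its lowest located minimum.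

B: Back to the barrier. What is the difference from the geometry's own level, taking the levels in the same order?

A: From B3LYP-D3(BJ)/def2-SVP to B3LYP-D3(BJ)/6-31G(d)//B3LYP-D3(BJ)/def2-SVP the barrier, counted from the reactant at its lowest located minimum, falls by 1.6 kcal/mol; both barriers are in electronic energy in the gas phase.

B: And for the remaining level?

A: From B3LYP-D3(BJ)/def2-SVP to ωB97X-D/6-311+G(d,p)//B3LYP-D3(BJ)/def2-SVP the barrier, counted from the reactant at its lowest located minimum, rises by 4.4 kcal/mol; both barriers are in electronic energy in the gas phase. Outside that comparison, for steps of this kind the more reliable ωB97M-V/def2-TZVP puts the reaction energy about 7 kcal/mol lower than ωB97X-D/6-311+G(d,p) does, which would make it about -1 kcal/mol for this step. By experiment this kind of rearrangement runs downhill, even where a calculation makes it uphill: in solution, propargylic sulfenates as a rule turn wholly into the allenyl sulfoxides.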